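How far have the forming bonds come at the saddle point of `COc1ccc([CH:3]=[N+:2]=[N-:5])cc1.C[C:8]#[C:4]Br>>COc1ccc([C@@H:3]2[N:2]=[N:5][C:4](Br)=[C:8]2C)cc1`, and where does that place this step among the steps of its class?

The ring of atoms in which the bonds change has five atoms at the saddle point: C3, N2, N5, C4 and C8, closed by the two forming bonds C3-C8 and N5-C4. The step drawn here, read from left to right, is a 1,3-dipolar cycloaddition of a diazo compound to an alkyne.

The diazo partner is `COc1ccc([CH:3]=[N+:2]=[N-:5])cc1`. Its reacting chain runs C3, N2, N5 in a row. C3 is double-bonded to N2, N2 is double-bonded to N5, and the drawing places a formal positive charge on N2 and a formal negative charge on N5. C3 carries one hydrogen and a para-methoxyphenyl group, with the benzene ring bonded directly to this carbon and the methoxy group para to C3. N2 and N5 carry no substituent, and N5 is the terminal atom of the chain.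

The alkyne partner is `C[C:8]#[C:4]Br`. C8 and C4 are joined by the triple bond. C8 bears a methyl group and C4 bears a bromine atom, and neither carbon carries a hydrogen. Each partner is neutral overall.

Two bonds form. C3-C8 forms between the aryl-bearing carbon of the diazo partner and the methyl-bearing carbon of the alkyne. N5-C4 forms between the terminal nitrogen and the bromine-bearing carbon of the alkyne. No bond breaks. C3-N2 drops to a single bond, and C8-C4 drops to a double bond. N2-N5 is drawn as a double bond on both sides of the arrow.

The product is `COc1ccc([C@@H:3]2[N:2]=[N:5][C:4](Br)=[C:8]2C)cc1`, and its drawing holds no formal charges. Its ring runs through C3, N2, N5, C4 and C8. C3 now has four single bonds, to hydrogen, the para-methoxyphenyl group, N2 and C8, and it is drawn with a defined configuration. The bromine atom remains on C4 and the methyl group remains on C8, both on the carbons of the new ring double bond.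

At B3LYP-D3(BJ)/def2-SVP in the gas phase: electronic energies, counted from the complex of the two partners; a bond's progress is the share made of its change in Wiberg bond order between the path's two ends. 19.4 kcal/mol up to the saddle point, -47.3 kcal/mol from end to end of the path. The saddle point in numbers: C3-C8 2.33 Å (bond order 0.25) and N5-C4 2.28 Å (bond order 0.25). There the two forming bonds have come 24% of their way on the mean; in its class, 233 steps computed alike, the median is 27% and eight of ten lie between 23% and 30%: this step lies at the lower edge of that span, within a point of its end. Up to a reaction energy of -44.0 kcal/mol, their median, these steps make up the more downhill half, with saddle points at a median of 25%; the other half at 28%: in this class the bonds have come less far at the saddle points of the more downhill steps; this step is of the more downhill half. Beside two other classes computed alike, from the most downhill on, each with its median reaction energy and the median of how far the bonds have come at its saddle points: this step's class, 233 steps: -44.0 kcal/mol, 27%; a 1,3-dipolar cycloaddition of a sulfine (a thiocarbonyl oxide) to an alkene, 299 steps: -30.6 kcal/mol, 37%; a [1,7]-sigmatropic hydrogen shift, 67 steps: -3.7 kcal/mol, 49%. A next step of this step's class has 4 points to allow for around the class's median: eight of ten or more of its steps keep within that; less far the more downhill that next step is. At the more reliable ωB97M-V/def2-TZVP the median reaction energy for the 1,3-dipolar cycloaddition of a sulfine to an alkene would be about -27 kcal/mol in place of -30.6 kcal/mol.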